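In the reactant `CN(C)[C:2]([O:4][C@H:1](CC#N)[CH:5]=[CH2:6])=[CH2:8]` the oxygen O4 links two unsaturated fragments. On one side it is bonded to C2, which bears a dimethylamino group and a terminal methylene, C8. On the other side it is bonded to C1, a stereocentre that bears a cyanomethyl group and the vinyl unit of C5 and C6. The atoms C8, C2, O4, C1, C5 and C6 are thus joined in one chain whose two ends are both methylene carbons. In the product `CN(C)[C:2](=[O:4])[CH2:8][CH2:6]/[CH:5]=[CH:1]\CC#N` these ends are joined. C8-C6 forms and O4-C1 breaks. C2-O4 rises to a double bond and C1-C5 rises to a double bond. C8-C2 drops to a single bond and C5-C6 drops to a single bond. At the transition state the reacting atoms form a ring of six atoms in a chair shape.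

The forecaster reasoned that the lone pair of the dimethylamino group feeds electron density toward C8 and would steady a partial positive charge at C2 as the bond to oxygen stretches. The barrier was therefore expected to lie under that of an unsubstituted allyl vinyl ether. The forecaster thought that the cyanomethyl group sits pseudo-axial in the chair leading to this alkene geometry, which should add a small penalty. For the reaction energy the forecaster argued that an amide carbonyl and a new carbon-carbon bond replace a weaker carbon-oxygen bond, and that the alkene becomes disubstituted, so a clear release of energy was expected.

One convention comes ahead of the energies: what follows is electronic energy at ωB97M-V/def2-TZVP on geometries from B3LYP-D3(BJ)/def2-SVP in the gas phase wherever nothing else is named, with each barrier counted from the reactant at its lowest located minimum. For the height of the saddle point, the calculation gives a barrier of 27.3 kcal/mol in electronic energy above the reactant at its lowest located minimum at ωB97M-V/def2-TZVP//B3LYP-D3(BJ)/def2-SVP in the gas phase. The blind forecast of 24.0 kcal/mol for the barrier in electronic energy above the reactant at its lowest located minimum at ωB97M-V/def2-TZVP//B3LYP-D3(BJ)/def2-SVP in the gas phase was 3.3 kcal/mol too low. Across the whole step the calculation finds a reaction energy in electronic energy between the separate, relaxed molecules of the two sides at ωB97M-V/def2-TZVP//B3LYP-D3(BJ)/def2-SVP in the gas phase that comes to -34.0 kcal/mol. On this quantity, the blind forecast of -21.0 kcal/mol for the reaction energy in electronic energy between the separate, relaxed molecules of the two sides at ωB97M-V/def2-TZVP//B3LYP-D3(BJ)/def2-SVP in the gas phase was 13.0 kcal/mol too high.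

The starting point of the count can be chosen differently. Counted from where the path itself ends on the reactant side, the same saddle point has a barrier of 24.3 kcal/mol in electronic energy above the minimum at the reactant end of the path at ωB97M-V/def2-TZVP//B3LYP-D3(BJ)/def2-SVP in the gas phase.

The level of theory can also be changed on fixed geometries: keeping the structures of the saddle point and of the minima on both sides as B3LYP-D3(BJ)/def2-SVP gave them, the barrier in electronic energy above the reactant at its lowest located minimum in the gas phase is 21.3 kcal/mol at B3LYP-D3(BJ)/def2-SVP, 21.1 kcal/mol at B3LYP-D3(BJ)/def2-TZVP, 27.6 kcal/mol at M06-2X/def2-TZVP, 25.8 kcal/mol at ωB97X-D/6-311+G(d,p) and 27.3 kcal/mol at ωB97M-V/def2-TZVP. Against the level of the geometry, going from B3LYP-D3(BJ)/def2-SVP to B3LYP-D3(BJ)/def2-TZVP//B3LYP-D3(BJ)/def2-SVP, in electronic energy in the gas phase, moves the barrier, counted from the reactant at its lowest located minimum, by 0.3 kcal/mol, which counts as about the same. For the next functional, going from B3LYP-D3(BJ)/def2-SVP to M06-2X/def2-TZVP//B3LYP-D3(BJ)/def2-SVP, in electronic energy in the gas phase, raises the barrier, counted from the reactant at its lowest located minimum, by 6.3 kcal/mol. Likewise, going from B3LYP-D3(BJ)/def2-SVP to ωB97X-D/6-311+G(d,p)//B3LYP-D3(BJ)/def2-SVP, in electronic energy in the gas phase, raises the barrier, counted from the reactant at its lowest located minimum, by 4.5 kcal/mol.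

The medium comes at the end. For acetonitrile, going from the gas phase to the SMD (solvation model based on density) continuum model of acetonitrile at B3LYP-D3(BJ)/def2-SVP, in electronic energy, moves the barrier, counted from the reactant at its lowest located minimum, by 0.7 kcal/mol, which counts as about the same. For toluene, going from the gas phase to the SMD (solvation model based on density) continuum model of toluene at B3LYP-D3(BJ)/def2-SVP, in electronic energy, moves the barrier, counted from the reactant at its lowest located minimum, by 0.8 kcal/mol, which counts as about the same.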